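The bonds to make and break can be read off the drawn reaction, `O[CH2:7][OH:3].O=[C:4]=[O:5]>>O=[C:4]([O:5][CH2:7]O)[OH:3]`. On the left, C7 carries two hydroxyl groups, one of them being O3, and C4 is the carbon of carbon dioxide, double-bonded to O5 and to a second oxygen. On the right, O3 is bonded to C4 with its hydrogen still attached, and O5 bridges C4 and C7. So C4-O3 and C7-O5 are the new bonds, C7-O3 breaks, and C4-O5 drops to a single bond. C7 keeps its other hydroxyl group, and C4 keeps its other oxygen as a carbonyl. At the saddle point the reacting atoms form a ring of four atoms: C4, O3, C7 and O5.

That saddle point and the minima on both sides were optimised at B3LYP-D3(BJ)/def2-SVP, and every other level here is a single point on those geometries. What does it cost to reach this ring from the two separated molecules, and how far does that figure depend on the level a chemist happens to pick? What follows is electronic energy at B3LYP-D3(BJ)/def2-SVP in the gas phase wherever nothing else is named, with each barrier counted from the separated molecules.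

Take the dispersion term on its own: at B3LYP-D3(BJ)/def2-SVP, in electronic energy, the D3(BJ) dispersion term lowers the barrier, counted from the separated molecules, by 2.8 kcal/mol. The change of functional and basis set comes next: going from B3LYP-D3(BJ)/def2-SVP to ωB97M-V/def2-TZVP//B3LYP-D3(BJ)/def2-SVP, in electronic energy in the gas phase, raises the barrier, counted from the separated molecules, by 4.1 kcal/mol. As for the height of the saddle point itself, the barrier in electronic energy above the separated molecules in the gas phase, always with the saddle point and the minima on both sides as optimised at B3LYP-D3(BJ)/def2-SVP, comes to 59.5 kcal/mol at B3LYP-D3(BJ)/def2-SVP, 62.3 kcal/mol at B3LYP/def2-SVP and 63.6 kcal/mol at ωB97M-V/def2-TZVP.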